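The forecaster reasoned from the structures alone, from the bonds that change and from the level and medium, with no number of the calculation in sight. The reaction as drawn is `[CH2:2]=[CH:6][CH:9]=[O:3].Clc1ccc([CH:8]=[CH2:5])cc1>>Clc1ccc([C@H:8]2[O:3][CH:9]=[CH:6][CH2:2][CH2:5]2)cc1`. As drawn, from left to right, this step is a hetero-Diels-Alder reaction of a heterodiene with an alkene. Partner A is `[CH2:2]=[CH:6][CH:9]=[O:3]`, which bears C2, O3, C6 and C9, and partner B is `[CH2:5]=[CH:8]c1ccc(Cl)cc1`, which bears C5 and C8. The terminal methylene carbon C2 of partner A bonds to the terminal methylene carbon C5 of partner B, and O3, the carbonyl oxygen of partner A, bonds to C8, the carbon that carries the chlorinated aryl ring. Two bonds form, C2-C5 and O3-C8. C6-C9 rises to a double bond, while C2-C6 drops to a single bond, C9-O3 drops to a single bond and C5-C8 drops to a single bond. The drawn product is a six-membered ring of C8, O3, C9, C6, C2 and C5, with the aryl ring on C8 and the remaining double bond between C6 and C9.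

The forecaster reasoned that partner A should act as the electron-poor component and partner B as the comparatively electron-rich one. It reasoned that this polarisation should force a strongly asynchronous approach, with C2 as the electrophilic end of partner A. A positive charge at C8 was expected to find stabilisation in the aryl ring. The forecaster argued that the chlorine should blunt that stabilisation and that the lack of a catalyst should also weigh on the barrier. At the saddle point C2-C5 would then be the bond that had run ahead, and O3-C8 would still be long. The forecaster concluded that such a structure should look like the separated molecules more than the product, so the transition state should be early.

The optimised saddle point has a single imaginary frequency of 466i cm-1, and the path runs in one stage. The reacting atoms form a ring of six atoms at the transition state, in the endo form. The new carbon-carbon bond ends with a C2-C5 distance of 1.53 Å at the product end of the path, and the saddle point has a C2-C5 distance of 1.91 Å at the transition state. The forecast of 2.05 Å for C2-C5 is 0.14 Å longer than the calculated value and counts as a hit. On the carbon-oxygen side the path finishes with an O3-C8 distance of 1.43 Å at the product end of the path, and the saddle point holds an O3-C8 distance of 2.56 Å at the transition state. The forecast of 2.55 Å for O3-C8 is 0.01 Å shorter than the calculated value and counts as a hit.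

How far have the two bonds come? The charges are IAO charges and the bond orders are of Wiberg's kind, in the IAO basis, at B3LYP-D3(BJ)/def2-SVP. The saddle point carries a C2-C5 bond order of 0.56 at the transition state and an O3-C8 bond order of 0.14. C2-C5 has covered 55% of the way to its product bond order, and O3-C8 has covered 14% of the way to its product bond order. The two forming bonds have made 35% of their change in bond order on average. The blind forecast that the transition state would be early holds: the transition state is early. At the transition state, O3-C8 is less advanced than C2-C5. A further view comes from the motion at the saddle point: of the stretching of the two forming bonds in the imaginary mode, C2-C5 makes up 94%. Inside partner A the saddle point shows a C6-C9 bond order of 1.27 at the transition state, a C2-C6 bond order of 1.37 and a C9-O3 bond order of 1.63. On partner B it shows a C5-C8 bond order of 1.39. Charge passes between the molecules as well: partner A has taken up 0.18 e of charge at the transition state, and partner B has given up 0.18 e of charge at the transition state.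

For the energy of the step, unless something else is named, an energy here is an electronic energy at ωB97M-V/def2-TZVP on geometries from B3LYP-D3(BJ)/def2-SVP in the gas phase and a barrier is counted from the separated molecules. Both molecules pay to reach their saddle-point shapes, and the electronic distortion energy of partner B at B3LYP-D3(BJ)/def2-SVP in the gas phase, 11.5 kcal/mol, is smaller than that of partner A, 17.7 kcal/mol. Between the distorted partners stands an electronic interaction energy of -17.3 kcal/mol between the two distorted partners at the transition state at B3LYP-D3(BJ)/def2-SVP in the gas phase. The 17.7 kcal/mol of electronic energy to distort partner A, the 11.5 kcal/mol of electronic energy to distort partner B and the electronic interaction energy of -17.3 kcal/mol between them add up to the barrier of 11.9 kcal/mol in electronic energy above the separated molecules at B3LYP-D3(BJ)/def2-SVP in the gas phase. Over the whole step comes a -30.8 kcal/mol reaction energy in electronic energy between the separate, relaxed molecules of the two sides at ωB97M-V/def2-TZVP//B3LYP-D3(BJ)/def2-SVP in the gas phase. The climb to the saddle point comes out as a barrier that comes to 20.4 kcal/mol in electronic energy above the separated molecules at ωB97M-V/def2-TZVP//B3LYP-D3(BJ)/def2-SVP in the gas phase. The blind forecast of 22.0 kcal/mol for the barrier in electronic energy above the separated molecules at ωB97M-V/def2-TZVP//B3LYP-D3(BJ)/def2-SVP in the gas phase lies 1.6 kcal/mol over the calculated value and counts as a hit.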